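Which groups sit on or next to the reacting atoms in `N#C[C:9]#[N+:5][O-:4].CN(C)/[CH:8]=[CH:2]/C#N>>CN(C)[C@@H:8]1[C:9](C#N)=[N:5][O:4][C@H:2]1C#N`?

The nitrile oxide `N#C[C:9]#[N+:5][O-:4]` is a chain of C9, N5 and O4, with a triple bond from C9 to N5 and a single bond from N5 to O4. N5 bears a formal positive charge and O4 a formal negative one. C9 carries a cyano group and no hydrogen. The second reactant, `CN(C)/[CH:8]=[CH:2]/C#N`, has its double bond between C8 and C2. C8 bears a dimethylamino group and one hydrogen, and C2 bears a cyano group and one hydrogen. One reactant thus brings a chain of three atoms, and the other brings two atoms joined by a double bond.

Which ends are joined in the product? Reading `CN(C)[C@@H:8]1[C:9](C#N)=[N:5][O:4][C@H:2]1C#N`, C9 is bonded to C8 and O4 is bonded to C2. The carbon with the cyano group of the nitrile oxide therefore meets the carbon with the dimethylamino group, and the oxygen meets the carbon with the cyano group. Two bonds form: C9-C8 and O4-C2.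

What becomes of the old multiple bonds? C9-N5 drops to a double bond, the one double bond of the new ring as drawn. C8-C2 drops to a single bond. N5 and O4 remain bonded to each other, and the product as drawn has no formal charges.

What does the product carry? Its ring has five atoms: C8, C9, N5, O4 and C2. Both cyano groups and the dimethylamino group stay on the carbons that held them, no hydrogen changes its atom, and C8 and C2 are now stereocentres. At the saddle point the reacting atoms form a ring of five atoms.

How high is the barrier to this ring closure?

No structure was relaxed in a solvent: each number there rests on single points at the gas-phase geometries and is set against the gas phase; energies are electronic, at B3LYP-D3(BJ)/def2-SVP, the barrier counted from the complex of the two partners; 0.5 kcal/mol or less counts as about the same. For this ring closure the calculation gives a barrier of 22.0 kcal/mol in the gas phase.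

In the conductor-like model acetonitrile raises the barrier by 1.2 kcal/mol and toluene raises it by 0.6 kcal/mol. In SMD acetonitrile raises the barrier by 1.6 kcal/mol and toluene raises it by 1.9 kcal/mol. The two continuum models part most for toluene: SMD gives a barrier 1.3 kcal/mol higher than the conductor-like model.

Charges are IAO charges. The labelled atoms are C9, N5 and O4 of the nitrile oxide chain and the alkene carbons C8 and C2, and at them C9-C8 and O4-C2 form while C9-N5 drops to a double bond and C8-C2 drops to a single bond. Signs aside, the labelled atoms bear 0.29 e less charge at the transition state than at the reactant end of the path. Take 100 steps computed alike whose labelled atoms bear over 0.10 e less charge, signs aside, at the transition state: acetonitrile in the conductor-like model lowers the barrier in 31 of them, leaves it about the same in 36 and raises it in 33; this step is among the 33 with the higher barrier; in SMD acetonitrile raises this step's barrier.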